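`C/[CH:9]=[CH:3]/[CH2:6][O:4]/[CH:2]=[CH:1]/N1CCCC1`

A: Take the ring of atoms in which the bonds change: C1, C2, O4, C6, C3, C9. In `C/[CH:9]=[CH:3]/[CH2:6][O:4]/[CH:2]=[CH:1]/N1CCCC1` five of the six links are already there. C1 and C9 are the open ends.
B: So which bonds must go, and which must come?
A: C1-C9 forms and O4-C6 breaks. Around them the drawn bonds shift: C2-O4 rises to a double bond, C6-C3 rises to a double bond, C1-C2 drops to a single bond, C3-C9 drops to a single bond. The result is `C[C@H:9]([CH:3]=[CH2:6])[C@H:1](N1CCCC1)[CH:2]=[O:4]`, an aldehyde with a vinyl group.
B: Where do the substituents end up?
A: The pyrrolidine nitrogen stays on C1, the methyl group stays on C9. These two carbons become neighbouring stereocentres in the product.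
B: And the shape at the saddle point?
A: The reacting atoms form a ring of six atoms there, a chair. The saddle point and the minima on both sides were optimised at B3LYP-D3(BJ)/def2-SVP; every other level is a single point on those geometries.
B: Then state your convention.
A: Throughout, energies are given in electronic energy at B3LYP-D3(BJ)/def2-SVP in the gas phase, unless something else is named, and a barrier is counted from the reactant at its lowest located minimum.
B: How high is the barrier at each level?
A: Computed in turn, on the geometries optimised at B3LYP-D3(BJ)/def2-SVP, the saddle point's and those of the minima on both sides, the barrier in electronic energy above the reactant at its lowest located minimum in the gas phase comes to 20.0 kcal/mol at B3LYP-D3(BJ)/def2-SVP, 27.0 kcal/mol at M06-2X/6-311+G(d,p) and 28.6 kcal/mol at M06-2X/def2-TZVP.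
B: What about the energy of the whole step, reactant to aldehyde?
A: At the geometry's own level the step has a -11.8 kcal/mol reaction energy in electronic energy between the separate, relaxed molecules of the two sides at B3LYP-D3(BJ)/def2-SVP in the gas phase. With the next level comes a -14.4 kcal/mol reaction energy in electronic energy between the separate, relaxed molecules of the two sides at M06-2X/6-311+G(d,p)//B3LYP-D3(BJ)/def2-SVP in the gas phase. The third one yields a -11.7 kcal/mol reaction energy in electronic energy between the separate, relaxed molecules of the two sides at M06-2X/def2-TZVP//B3LYP-D3(BJ)/def2-SVP in the gas phase.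
B: Now set the barriers against the geometry's own level. How far and which way does each shift go?
A: In the same order of levels, going from B3LYP-D3(BJ)/def2-SVP to M06-2X/6-311+G(d,p)//B3LYP-D3(BJ)/def2-SVP, in electronic energy in the gas phase, raises the barrier, counted from the reactant at its lowest located minimum, by 7.0 kcal/mol.
B: And the other basis set?
A: There, going from B3LYP-D3(BJ)/def2-SVP to M06-2X/def2-TZVP//B3LYP-D3(BJ)/def2-SVP, in electronic energy in the gas phase, raises the barrier, counted from the reactant at its lowest located minimum, by 8.7 kcal/mol.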